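Student: In `C=N[C:6](=[CH2:2])[CH:1](N)[NH:7]C>>C=N[C:6]1([NH:7]C)[CH2:2][CH:1]1N`, what moves, in what sequence, and how high is the climb?

Let us begin with what the drawing shows. The reactant `C=N[C:6](=[CH2:2])[CH:1](N)[NH:7]C` has a central carbon, C6, that carries three things: an imine nitrogen, a double bond to the terminal methylene carbon C2, and a single bond to C1. On C1 sit a hydrogen, a free amino group, and the methylamino nitrogen N7. In the product `C=N[C:6]1([NH:7]C)[CH2:2][CH:1]1N` the atoms C1, C2 and C6 make up a three-membered ring, and N7 with its methyl group now sits on C6. Reading the two drawings against each other, C1-N7 breaks. N7-C6 forms. C1-C2 forms, and that closes the ring. C6-C2 drops to a single bond. The free amino group stays on C1 and the imine nitrogen stays on C6 throughout.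

What would somebody say who had only these drawings? The forecaster reasoned that the lone pair of the amino group remaining on C1 could support positive charge growing there, so that the bond to N7 should loosen ahead of the rest. It thought that N7 would then attach to C6 and push electron density onto C2, and that C2 would finally close onto C1. The forecaster pictured a loosening phase with charge separation and then a phase of bond making, so it expected two recognizable stages through one transition state. With the old bond largely gone and the new ones only partly made, the transition state should sit in the middle of the path. The forecaster saw no driving force in trading a conjugated system for a small ring, and it expected a high barrier on those grounds.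

Now we walk the computed path from the reactant end. Two conventions come before any number. For the energies, barriers are counted from the minimum at the reactant end of the path; unless something else is named they are given in electronic energy, in the gas phase, at B3LYP-D3(BJ)/def2-SVP. For the bonds, by bond order is meant the Wiberg bond order in the IAO basis, by charge the IAO charge.

Look at the place where the bond changes start, and there at the distance from N7 to its old and new carbon partners: 2% into the stretch of the path in which the bonds change, the electronic energy at B3LYP-D3(BJ)/def2-SVP in the gas phase stands at 25.2 kcal/mol above the minimum at the reactant end of the path; C1-C2 is 2.48 Å long (bond order 0.01), N7-C6 is 2.18 Å long (0.08), C1-N7 is 1.60 Å long (0.85).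

Where does the top of the path lie? In the calculation the transition state lies at 42% of the stretch of the path in which the bonds change. On its position, the blind forecast that the transition state would be central holds: judged by how far the bond changes have come, the transition state is central. The reacting atoms form a ring of four atoms there, and C1-N7 is further along than C1-C2 at the transition state.

The height of that top is the next question. The optimised saddle point has a barrier in electronic energy above the minimum at the reactant end of the path at B3LYP-D3(BJ)/def2-SVP in the gas phase that comes to 67.5 kcal/mol. A single-point energy on the same geometry yields a barrier in electronic energy above the minimum at the reactant end of the path at ωB97M-V/def2-TZVP//B3LYP-D3(BJ)/def2-SVP in the gas phase that comes to 72.2 kcal/mol. The blind forecast of 45.0 kcal/mol for the barrier in electronic energy above the minimum at the reactant end of the path at B3LYP-D3(BJ)/def2-SVP in the gas phase was 22.5 kcal/mol too low.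

Past the top, the thing to watch is the gap between C1 and C2, the pair that has to close the ring: 76% into the stretch of the path in which the bonds change, the electronic energy at B3LYP-D3(BJ)/def2-SVP in the gas phase stands at 51.7 kcal/mol above the minimum at the reactant end of the path; C1-C2 is 2.10 Å long (bond order 0.60), N7-C6 is 1.44 Å long (0.96), C1-N7 is 2.44 Å long (0.06).

Do the bonds change one by one? Each bond has a marker on the path: C1-N7 reaches half of its change at 29% of the stretch of the path in which the bonds change, and C1-C2 reaches half of its change at 65% of that stretch. Regarding the sequence, the blind forecast that C1-N7 would change before C1-C2 along the path holds: along the path C1-N7 changes before C1-C2. For the nitrogen's new bond and the ring closure, along the path C1-C2 lags behind N7-C6.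

That leaves the overall form of the path: the blind forecast that the path would run in two stages does not hold: the path runs in one stage.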